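Student: For the step `CC(C)[N+:1](N)([O-:9])[CH3:3]>>CC(C)[N:1](N)[O:9][CH3:3]`, what has to happen to the bonds, and how is its barrier to be read?

Tutor: Two bonds have to change: C3-O9 forms and C3-N1 breaks. A carbon-oxygen bond forms and a carbon-nitrogen bond breaks: this pattern the step shares with the other members of its class, steps that start from one molecule, all from a public data set, all recomputed at one level. The sorting looks at the changing bonds and at which of them share an atom, at nothing beyond in the molecule; the members hold up to 10 non-hydrogen atoms.

Now the reactant as drawn. It is one neutral molecule of seven non-hydrogen atoms, with no ring. N1 carries a formal positive charge and has four neighbours: an isopropyl group, an amino group, the methyl carbon C3 and O9. O9 carries the matching formal negative charge, and N1 is its one neighbour. C3 bears three hydrogens and has N1 as its one other neighbour. The two changing bonds share C3, the atom whose partner changes from N1 to O9. In the reactant C3 and O9 are not bonded to each other: N1 lies between them. The amino group on N1 bears two hydrogens, and the isopropyl group is bonded to N1 through the carbon that carries its two methyl groups. The product is an isomer of the reactant, again one neutral molecule. Its new C3-O9 bond gives O9 two neighbours, N1 and C3, and leaves O9 neutral. N1 is now neutral too, with three neighbours: the isopropyl group, the amino group and O9.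

B3LYP-D3(BJ)/def2-SVP for energies, geometries and harmonic frequencies alike, an ideal gas at 298.15 K and 1 atm; in this class one molecule passes through the saddle point, and barriers count from the minimum at the reactant end of the path. To reach a free energy of activation the electronic barrier is corrected for zero-point energy, for thermal enthalpy and, through minus the temperature times its change, for entropy. This step has an electronic barrier of 59.9 kcal/mol; in free energy it stands at 57.2 kcal/mol: a correction of -2.7 kcal/mol. A lone molecule gives up neither its translation nor much of its rotation on the way up, so the entropy term stays small: -0.6 kcal/mol. -2.3 kcal/mol is the median correction over 137 of the class's steps, and -3.4 kcal/mol to -0.6 kcal/mol holds four in five of them; the step told here lies inside that range. On a further step of the class take 2.3 kcal/mol off the electronic barrier and keep a margin of 1.7 kcal/mol: that held in at least four of five counted steps. On this step the rule predicts 57.6 kcal/mol, the calculation finds 57.2 kcal/mol, 0.4 kcal/mol away, inside the margin.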